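What stands on and next to the reacting atoms? The ring of `C[C:9]1=[C:8](c2ccccc2F)[CH2:1][S:2](=O)(=O)[CH2:7]1` has five members, and S2, which carries two oxygen atoms, sits between two methylene carbons, C1 and C7. C1 is bonded to C8, which bears the ortho-fluorinated phenyl ring. C7 is bonded to C9, which bears a methyl group. C8 and C9 share the one double bond of the ring.

Which bonds have to change? C1-S2 and C7-S2 break. Sulfur departs with both its oxygen atoms as sulfur dioxide, `O=S=O`, and the carbons stay behind as the diene `[CH2:7]=[C:9](C)[C:8](=[CH2:1])c1ccccc1F`. In that diene C1-C8 rises to a double bond, C9-C7 rises to a double bond, and C8-C9 drops to a single bond.

What would one expect from these structures alone? The forecaster reasoned that no new bond would form between carbons, so that one concerted motion should carry the ring through a single transition state. It expected one stage and not two. It thought that breaking two carbon-sulfur bonds at once should be the costly part, and it expected the methyl and aryl groups to ease that cost slightly.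

The two sides of the ring differ, and the forecaster built a sequence on that difference. It argued that radical character would develop at C1 and C7 as the ring opened. The forecaster mistakenly held that C1 should spread that character into the aryl ring (it can spread to C9, but not into a group on C8, the middle carbon of the allyl unit), and went on to reason that the ortho-fluorinated ring would also profit from C1 moving away from sulfur first. It expected C1-S2 to run ahead of C7-S2. The forecaster expected a central transition state because both bonds would have to stretch while the diene was only partly formed.

On what footing do the figures stand from here on? Unless something else is named, an energy here is an electronic energy at B3LYP-D3(BJ)/def2-SVP in the gas phase, and a barrier is counted from the minimum at the reactant end of the path. By bond order is meant the Wiberg bond order in the IAO basis.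

What is there to see on the climb? The two bonds to sulfur are the place to look. 24% into the stretch of the path in which the bonds change, the electronic energy at B3LYP-D3(BJ)/def2-SVP in the gas phase stands at 13.6 kcal/mol above the minimum at the reactant end of the path; C1-S2 is 1.93 Å long (bond order 0.66), C7-S2 is 2.12 Å long (0.55).

Where on the path is the summit? The transition state comes at 51% of the stretch of the path in which the bonds change. As to its position, the blind forecast that the transition state would be central holds: judged by how far the bond changes have come, the transition state is central.

How high is that summit? The calculation gives a barrier of 20.2 kcal/mol in electronic energy above the minimum at the reactant end of the path at B3LYP-D3(BJ)/def2-SVP in the gas phase. Right beside it stands a barrier of 35.1 kcal/mol in electronic energy above the minimum at the reactant end of the path at ωB97M-V/def2-TZVP//B3LYP-D3(BJ)/def2-SVP in the gas phase. The blind forecast of 33.0 kcal/mol for the barrier in electronic energy above the minimum at the reactant end of the path at B3LYP-D3(BJ)/def2-SVP in the gas phase lies 12.8 kcal/mol over the calculated value.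

What remains of the two bonds to sulfur on the far side of the summit? The next place to look is the descent toward the products. 76% into the stretch of the path in which the bonds change, the electronic energy at B3LYP-D3(BJ)/def2-SVP in the gas phase stands at 15.1 kcal/mol above the minimum at the reactant end of the path; C1-S2 is 2.47 Å long (bond order 0.18), C7-S2 is 2.69 Å long (0.11).

What shape does the whole path have? The blind forecast that the path would run in one stage holds: the path runs in one stage.

Do the two carbon-sulfur bonds change together or one after the other? Each has its own midpoint on the path. C1-S2 is half changed at 54% of the stretch of the path in which the bonds change, and C7-S2 is half changed at 42% of that stretch. The blind forecast that C1-S2 would change before C7-S2 along the path has the numbers leaning against it: they put C7-S2 ahead, though not by enough on every measure for a firm call.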